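The bonds we have to make and change all stand in `FC(F)[C:4]#[N+:2][S-:9].CC[CH:8]=[C:3](C)C>>CC[C@@H:8]1[S:9][N:2]=[C:4](C(F)F)[C:3]1(C)C`: C4-C3 forms, S9-C8 forms, C3-C8 drops to a single bond, and C4-N2 goes from a triple to a double bond as drawn. Let us take the pieces of that drawing one at a time. The reactant `FC(F)[C:4]#[N+:2][S-:9]` is a chain of three heavy atoms, with C4 at one end, N2 in the middle and S9 at the other end. N2 carries the formal positive charge and S9 the formal negative one. The alkene `CC[CH:8]=[C:3](C)C` meets all four members, and in it C3 carries two methyl groups while C8 carries an ethyl group and a hydrogen. The two ends of the chain bond to the two alkene carbons, C4 to C3 and S9 to C8. The drawn product `CC[C@@H]1SN=C(C(F)F)C1(C)C` holds a five-membered ring with one sulfur, one nitrogen and three carbons, and all four products carry this ring.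

What varies is the group on C4, a reacting atom itself: difluoromethyl in the reactant we just drew, cyanomethyl in `N#CC[C:4]#[N+:2][S-:9]`, methyl in `C[C:4]#[N+:2][S-:9]` and hydrogen in `[CH:4]#[N+:2][S-:9]`. Three members put a carbon on C4, and the hydrogen member puts a hydrogen there. Among the carbon groups, the difluoromethyl group has two fluorines on that carbon, the cyanomethyl group has a cyano group on it, and the methyl group has three hydrogens. S9 lies two bonds away from C4, through N2.

We have two questions for the board. How high is the climb for each member, and which other quantity moves from member to member along with it?

What follows is electronic energy at ωB97M-V/def2-TZVP on geometries from B3LYP-D3(BJ)/def2-SVP in the gas phase wherever nothing else is named, with each barrier counted from the separated molecules. The difluoromethyl reactant we began with comes out with a barrier for the difluoromethyl member of 7.9 kcal/mol in electronic energy above the separated molecules at ωB97M-V/def2-TZVP//B3LYP-D3(BJ)/def2-SVP in the gas phase. In the calculation, the barrier in electronic energy above the separated molecules at ωB97M-V/def2-TZVP//B3LYP-D3(BJ)/def2-SVP in the gas phase for the methyl member, 13.0 kcal/mol, is higher than that for the cyanomethyl member, 8.9 kcal/mol. The remaining member has a barrier for the hydrogen member of 10.9 kcal/mol in electronic energy above the separated molecules at ωB97M-V/def2-TZVP//B3LYP-D3(BJ)/def2-SVP in the gas phase. Across the four members we have a range of 5.1 kcal/mol between the lowest and the highest value of the barrier in electronic energy above the separated molecules at ωB97M-V/def2-TZVP//B3LYP-D3(BJ)/def2-SVP in the gas phase in the series.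

Now the reaction energies. In rising order of the reaction energy in electronic energy between the separate, relaxed molecules of the two sides at ωB97M-V/def2-TZVP//B3LYP-D3(BJ)/def2-SVP in the gas phase: the difluoromethyl member, -60.9 kcal/mol; the cyanomethyl member, -58.9 kcal/mol; the hydrogen member, -52.9 kcal/mol; the methyl member, -49.9 kcal/mol. Does the reaction energy go along with the barrier here? Among the four members, in every pair that differs in both, the lower barrier in electronic energy above the separated molecules at ωB97M-V/def2-TZVP//B3LYP-D3(BJ)/def2-SVP in the gas phase goes with the lower reaction energy between the separate, relaxed molecules of the two sides.

Now we step inside the transition state itself. By bond order is meant the Wiberg bond order in the IAO basis, by charge the IAO charge, at B3LYP-D3(BJ)/def2-SVP. Where on the path do we stand at that point? The transition state is early in all four members. How far have the two new bonds come on average? The two forming bonds have made 24% of their change in bond order on average at the transition state of the difluoromethyl member, and the two forming bonds have made 25% of their change in bond order on average at the transition state of the cyanomethyl member. For the other two, the two forming bonds have made 28% of their change in bond order on average at the transition state of the methyl member, while the two forming bonds have made 26% of their change in bond order on average at the transition state of the hydrogen member.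

How long is C4-C3 at that point? In rising order of the length of C4-C3 at the transition state: the hydrogen member, 2.20 Å; the methyl member, 2.26 Å, and the cyanomethyl member, 2.28 Å, and the difluoromethyl member, 2.28 Å, about the same. And S9-C8? In rising order of the length of S9-C8 at the transition state: the methyl member, 2.77 Å; the cyanomethyl member, 2.86 Å; the difluoromethyl member, 2.91 Å, and the hydrogen member, 2.94 Å, about the same.

Next we look at the atom at the far end of the chain from the varied group. In rising order of the charge on S9 at the transition state: the hydrogen member, -0.03 e, and the methyl member, -0.02 e, about the same; the cyanomethyl member, 0.01 e, and the difluoromethyl member, 0.02 e, about the same. Does the charge on S9 go along with the barrier here? Among the four members, in every pair that differs in both, the lower barrier in electronic energy above the separated molecules at ωB97M-V/def2-TZVP//B3LYP-D3(BJ)/def2-SVP in the gas phase goes with the more positive charge on S9 at the transition state; in one further pair the barrier differs though that charge does not.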